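Start with the groups that sit on and next to the reacting atoms, all of them readable from the labelled drawing: `CO[C:1]1=[CH:3][C@H:9](c2ccncc2)[C:8]1=O>>CO[C:1](/[CH:3]=[CH:9]/c1ccncc1)=[C:8]=O`. As drawn, from left to right, this step is an electrocyclic ring opening of a cyclobutenone to a vinylketene.

What sits on C1? A methoxy group, bonded through its oxygen, and C1 carries no hydrogen. What sits on C8? A carbonyl oxygen, joined by a double bond, and C8 has C1 and C9 as its two carbon neighbours. C3 carries one hydrogen. C9 carries one hydrogen and a pyridine ring, attached through the ring carbon opposite the ring nitrogen, and C9 is the one stereocentre in the drawing. The four carbons C1, C3, C9 and C8 make up a four-membered ring, with its carbon-carbon double bond between C1 and C3. You see one molecule on each side of the arrow and no formal charge on either side.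

Which bonds change? Go around the ring. C8-C9 breaks, and that is the one bond lost; no new bond forms between atoms that were apart. C8-C1 rises to a double bond. C3-C9 rises to a double bond. C1-C3 drops to a single bond. Neither the methoxy group nor the pyridine ring has a bond on that list.

What stands on the right of the arrow? An open chain, `CO[C:1](=[C:8]=O)/[CH:3]=[CH:9]/c1ccncc1`. C8 now bears two double bonds, one to its oxygen and one to C1. C1 bears the methoxy group. C9 bears the pyridine ring and one hydrogen, its double bond to C3 is drawn with the E geometry, and the drawing has no stereocentre left.

B3LYP-D3(BJ)/def2-SVP, gas phase, for energies, geometries and harmonic frequencies alike; in this class one molecule passes through the saddle point, and both barriers count from the minimum at the reactant end of the path. Zero-point energy is what a molecule's vibrations keep at absolute zero; a barrier takes in its change from starting point to saddle point. A correction of -1.6 kcal/mol leads from 23.6 kcal/mol in electronic energy to 22.0 kcal/mol with zero-point energy. 96 reactions counted for the class: a median correction of -1.6 kcal/mol, four in five between -1.8 kcal/mol and -1.4 kcal/mol. A margin of 0.2 kcal/mol around the electronic barrier less 1.6 kcal/mol took in at least four in five of these reactions: keep it for a further reaction. For this reaction the median correction gives 22.0 kcal/mol, the computed barrier 22.0 kcal/mol: a gap of 0.0 kcal/mol, inside the margin.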